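`COC(=O)C[C:8](=[CH2:3])[CH-:9][N+:7]#[C:4]C`

Look first at what hangs on the atoms that matter here. C4 carries a methyl group and is tied to N7 by a triple bond. N7 bears the formal plus charge, and its other neighbour, C9, bears the formal minus charge and one hydrogen. C9 is joined to C8. C8 holds a methylene end, C3, through a double bond, and it also carries a short arm that runs through a methylene group to the methyl ester.

Here is the change as drawn: `COC(=O)C[C:8](=[CH2:3])[CH-:9][N+:7]#[C:4]C>>COC(=O)C[C:8]1=[CH:9][N:7]=[C:4](C)[CH2:3]1`. The step drawn here, read from left to right, is a 1,5-electrocyclisation of a C-vinyl nitrile ylide. The methyl-bearing carbon C4 meets the methylene end C3, and C4-C3 forms. That is the one new bond. C9-C8 rises to a double bond, C8-C3 drops to a single bond, and C4-N7, triple on the left, is double on the right. Both formal charges are gone from the product, a five-membered ring with one nitrogen and the ester arm still in place.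

A chemist planning around this step wants one number for the barrier, yet the same saddle point can be quoted as several. How high is it on the main footing? How far does it move when the same structures go to other methods? What does a solvent model do to it?

Energies are given in electronic energy at ωB97M-V/def2-TZVP//B3LYP-D3(BJ)/def2-SVP in the gas phase, unless something else is named, and a barrier is counted from the reactant at its lowest located minimum. On that footing the step needs an 11.8 kcal/mol barrier in electronic energy above the reactant at its lowest located minimum at ωB97M-V/def2-TZVP//B3LYP-D3(BJ)/def2-SVP in the gas phase.

Now for the other methods. Keeping the structures of the saddle point and of the minima on both sides as B3LYP-D3(BJ)/def2-SVP gave them, the barrier in electronic energy above the reactant at its lowest located minimum in the gas phase is 15.1 kcal/mol at B3LYP-D3(BJ)/def2-SVP, 13.6 kcal/mol at B3LYP-D3(BJ)/def2-TZVP, 14.3 kcal/mol at M06-2X/6-311+G(d,p), 14.1 kcal/mol at ωB97X-D/def2-SVP and 11.8 kcal/mol at ωB97M-V/def2-TZVP. Each of these can be held against the level that made the geometries. For the first comparison, in electronic energy in the gas phase, the change from B3LYP-D3(BJ)/def2-SVP to B3LYP-D3(BJ)/def2-TZVP//B3LYP-D3(BJ)/def2-SVP lowers the barrier, counted from the reactant at its lowest located minimum, by 1.5 kcal/mol. For the second, in electronic energy in the gas phase, the change from B3LYP-D3(BJ)/def2-SVP to M06-2X/6-311+G(d,p)//B3LYP-D3(BJ)/def2-SVP moves the barrier, counted from the reactant at its lowest located minimum, by 0.8 kcal/mol, which counts as about the same. For the third, in electronic energy in the gas phase, the change from B3LYP-D3(BJ)/def2-SVP to ωB97X-D/def2-SVP//B3LYP-D3(BJ)/def2-SVP moves the barrier, counted from the reactant at its lowest located minimum, by 1.0 kcal/mol, which counts as about the same.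

Next come the surroundings: two solvents, each through two continuum models. For the first solvent, going from the gas phase to a conductor-like polarizable continuum model of acetonitrile at B3LYP-D3(BJ)/def2-SVP, in electronic energy, moves the barrier, counted from the reactant at its lowest located minimum, by 0.2 kcal/mol, which counts as about the same, and going from the gas phase to the SMD (solvation model based on density) continuum model of acetonitrile at B3LYP-D3(BJ)/def2-SVP, in electronic energy, moves the barrier, counted from the reactant at its lowest located minimum, by 0.2 kcal/mol, which counts as about the same. For the other solvent, going from the gas phase to a conductor-like polarizable continuum model of toluene at B3LYP-D3(BJ)/def2-SVP, in electronic energy, moves the barrier, counted from the reactant at its lowest located minimum, by 0.2 kcal/mol, which counts as about the same, and going from the gas phase to the SMD (solvation model based on density) continuum model of toluene at B3LYP-D3(BJ)/def2-SVP, in electronic energy, moves the barrier, counted from the reactant at its lowest located minimum, by 0.0 kcal/mol, which counts as about the same.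

That leaves where the step leads, the ring product. The step has a reaction energy of -43.4 kcal/mol in electronic energy between the minima at the two ends of the path at B3LYP-D3(BJ)/def2-SVP in the gas phase. The step shows a reaction energy of -52.1 kcal/mol in electronic energy between the minima at the two ends of the path at ωB97M-V/def2-TZVP//B3LYP-D3(BJ)/def2-SVP in the gas phase.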